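Which bonds change in `O[C:2](N[CH:5]=[CH2:7])=[O:1]>>O[C@:2]12N[C@H:5]1[CH2:7][O:1]2`, and what does the calculation say of its barrier?

C2-C5 and C7-O1 have to be made, and C5-C7 and C2-O1 each drop to a single bond. A class here gathers steps in which the same bonds change; in this step a carbon-carbon bond forms, a carbon-oxygen bond forms, a carbon-carbon double bond becomes a single bond and a carbon-oxygen double bond becomes a single bond; its fellow members are steps that start from one molecule, from a public data set, recomputed here. The class takes in which changing bonds share an atom and leaves out all else in a structure; in size the members go up to 9 non-hydrogen atoms.

Look at the reactant atom by atom. It is a carbamic acid whose nitrogen carries a vinyl group. C2 is the carbonyl carbon: it bears the hydroxyl group, the nitrogen and the doubly bonded O1. The nitrogen bears one hydrogen and links C2 to C5. C5 is the vinyl carbon on the nitrogen, with one hydrogen of its own, and C7 is the methylene end of the double bond. The chain O1, C2, nitrogen, C5, C7 therefore has the two atoms of the new carbon-oxygen bond at its ends.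

The product is bicyclic. The new C2-C5 bond closes a three-membered ring with the nitrogen, and the new C7-O1 bond closes a four-membered ring of C2, C5, C7 and O1, which shares C2-C5 with the three-membered ring. C2 now bears the hydroxyl group, the nitrogen, O1 and C5 through four single bonds, and C5 bears the nitrogen, C2, C7 and its hydrogen.

B3LYP-D3(BJ)/def2-SVP, gas phase, for energies, geometries and harmonic frequencies alike; in this class one molecule passes through the saddle point, and both barriers count from the minimum at the reactant end of the path. Zero-point energy is what a molecule's vibrations keep at absolute zero; a barrier takes in its change from starting point to saddle point. With zero-point energy the barrier of this step reads 94.0 kcal/mol, in electronic energy 95.2 kcal/mol: they differ by the correction, -1.2 kcal/mol. Over 107 counted steps of the class: a median correction of -1.6 kcal/mol, -2.5 kcal/mol to -1.0 kcal/mol for four in five; this step's correction lies inside that range. With 1.6 kcal/mol taken off, the electronic barrier met the barrier with zero-point energy within 0.9 kcal/mol in at least four of five counted steps; the same serves for a further step of the class. Tried on this step: 95.2 kcal/mol with 1.6 kcal/mol taken off comes to 93.6 kcal/mol; the calculation gives 94.0 kcal/mol: 0.4 kcal/mol off, inside the margin.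

How often such an estimate holds was counted on some computed cases of the class; for further cases it may hold less often.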